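Notes to self on the methyl transfer from the allylic alcohol to formaldehyde. What the forecaster could see: the two drawn reactants, the two drawn products, the bonds that change, and the method that would be applied. What it could not see: any energy, any length, any bond order from the calculation.

The structures first. The reactants are `C=C(C)[CH:9]([OH:2])[CH3:1]` and `[O:8]=[CH2:4]`, the products `C=C(C)[CH:9]=[O:2]` and `[OH:8][CH2:4][CH3:1]`. For naming, partner A is `C=C(C)[CH:9]([CH3:1])[OH:2]`, which bears C1, O2, H2 and C9, and partner B is `[CH2:4]=[O:8]`, which bears C4 and O8. Reading the drawings: C4-C1 forms and O8-H2 forms, while C1-C9 breaks and H2-O2 breaks. C9-O2 rises to a double bond and C4-O8 drops to a single bond. The reacting atoms O2, H2, O8, C4, C1 and C9 close a ring of six atoms at the saddle point.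

Now the forecast, kept short. The forecaster reasoned that the hydrogen part of the transfer would be cheap, since H2 only moves between two oxygens across the ring. The forecaster thought the methyl part would be the costly one, because a saturated carbon should have no comfortable way of bridging two centres. It reasoned that C1 would have to sit partly bonded to C9 and partly to C4, and that this should push the barrier up. The isopropenyl group on C9 was expected to help somewhat through conjugation with the developing carbonyl group, but the forecaster judged that this could not remove the cost of shifting an alkyl group. On position, the forecaster argued that the two sides should be about balanced in energy and that the hydrogen bridge should be close to symmetric. It therefore expected a central transition state. H2 was expected to lie roughly midway, somewhat closer to O2 than to O8.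

Then the calculation, geometry before energy. For the hydrogen bridge, the optimised saddle point has O8-H2 measuring 1.26 Å at the transition state. The forecast of 1.22 Å for O8-H2 came out 0.04 Å too short, which counts as a hit. The other side of the bridge shows H2-O2 measuring 1.13 Å. On this length, the forecast of 1.18 Å for H2-O2 came out 0.05 Å too long, which counts as a hit. For reference, the carbon side of the ring has C4-C1 measuring 2.16 Å and C1-C9 measuring 2.26 Å.

Next question: how far have the bonds come at that point? A convention to fix beforehand: charges are IAO charges and bond orders are Wiberg bond orders in the IAO basis, at B3LYP-D3(BJ)/def2-SVP. Bond by bond, C4-C1 has made 43% of its change in bond order at the transition state, and O8-H2 has made 41% of its change in bond order. On the breaking side, C1-C9 has made 61% of its change in bond order, and H2-O2 has made 42% of its change in bond order. As an overall figure, on average the four forming and breaking bonds stand at 47% of their change in bond order. Where the saddle point sits on the path: the blind forecast that the transition state would be central holds: the transition state is central.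

What does reaching this geometry cost each molecule? Convention for all energies in these notes: the level is ωB97M-V/def2-TZVP//B3LYP-D3(BJ)/def2-SVP in the gas phase and the energies are given in electronic energy, unless something else is named; a barrier is counted from the separated molecules. In the split of the barrier, the 78.5 kcal/mol of electronic energy to distort partner A, the 9.6 kcal/mol of electronic energy to distort partner B and the electronic interaction energy of -36.4 kcal/mol between them add up to the barrier of 51.7 kcal/mol in electronic energy above the separated molecules at B3LYP-D3(BJ)/def2-SVP in the gas phase.

Last, the height of the barrier itself. The calculation gives a barrier of 60.0 kcal/mol in electronic energy above the separated molecules at M06-2X/def2-TZVP//B3LYP-D3(BJ)/def2-SVP in the gas phase. With the reference functional comes a barrier of 62.1 kcal/mol in electronic energy above the separated molecules at ωB97M-V/def2-TZVP//B3LYP-D3(BJ)/def2-SVP in the gas phase. Against that number, the blind forecast of 54.0 kcal/mol for the barrier in electronic energy above the separated molecules at ωB97M-V/def2-TZVP//B3LYP-D3(BJ)/def2-SVP in the gas phase came out 8.1 kcal/mol too low.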